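What happens to a four-atom ring closure when you swap the one group that hangs on the nitrogen receiving the new bond? Take the hydroxy member, `C/[C:7]([N:3]=[O:8])=[N:5]\O>>C[c:7]1[n:3][o:8][n:5]1O`. Read the drawn structures with me. The chain runs O8, N3, C7, N5, and a methyl group sits on C7. In the product O8 is tied to N5: N5-O8 forms, and the reacting atoms make a ring of four atoms at the transition state. Now the amino member, `C/[C:7]([N:3]=[O:8])=[N:5]\N>>C[c:7]1[n:3][o:8][n:5]1N`. What has changed? Only the group on N5, an amino group in place of the hydroxy group. Where does it sit? Directly on an atom that takes up the new bond. The methyl group and the nitroso end are the same in both.

That leaves you with questions. How high is each barrier? How long is the new bond at each saddle point? Where does each step end?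

Before any energy, the convention: unless something else is named, an energy here is an electronic energy at ωB97M-V/def2-TZVP on geometries from B3LYP-D3(BJ)/def2-SVP in the gas phase, and a barrier is counted from the minimum at the reactant end of the path. With that settled, from the amino member to the hydroxy member the barrier in electronic energy above the minimum at the reactant end of the path at ωB97M-V/def2-TZVP//B3LYP-D3(BJ)/def2-SVP in the gas phase goes up by 6.6 kcal/mol, from 33.0 kcal/mol to 39.6 kcal/mol.

Now look at the two transition states, and judge for yourself what you see. The group stands on N5. The bond to ask about is N5-O8. How long is it at each saddle point? In the optimised structures, N5-O8 at the transition state of the hydroxy member, 1.90 Å, is shorter than that bond at the transition state of the amino member, 1.97 Å.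

Where along the path does each saddle point lie? For one, the transition state of the hydroxy member is late. For the other, the transition state of the amino member is central.

And where does each step end? Between the two minima, the reaction energy in electronic energy between the minima at the two ends of the path at ωB97M-V/def2-TZVP//B3LYP-D3(BJ)/def2-SVP in the gas phase for the amino member, 17.7 kcal/mol, is lower than that for the hydroxy member, 22.2 kcal/mol.

You may also want each barrier at the level of the geometries themselves. The hydroxy member has a barrier of 36.5 kcal/mol in electronic energy above the minimum at the reactant end of the path at B3LYP-D3(BJ)/def2-SVP in the gas phase for the hydroxy member. The amino member has a barrier of 30.6 kcal/mol in electronic energy above the minimum at the reactant end of the path at B3LYP-D3(BJ)/def2-SVP in the gas phase for the amino member.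

Which N5-O8 distance at the transition state goes with which barrier in this pair? In this pair the lower barrier in electronic energy above the minimum at the reactant end of the path at ωB97M-V/def2-TZVP//B3LYP-D3(BJ)/def2-SVP in the gas phase goes with the longer N5-O8 distance at the transition state.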